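In `C[C@@H]1[N:4]=[CH:2][O:5][CH2:8]1>>C[C@@H]1[N:4]([CH:2]=[O:5])[CH2:8]1`, the bond to be made is C8-N4 and the bond to be broken is C8-O5. What changes in this step is this: a carbon-nitrogen bond forms, a carbon-oxygen bond breaks, a carbon-oxygen single bond becomes a double bond and a carbon-nitrogen double bond becomes a single bond; the class of this step holds steps that start from one molecule, taken from two public data sets and computed anew, that share one pattern of such changes with it. For the class it counts which bonds change and which of them share an atom, nothing else in the molecule; no member has more than 9 non-hydrogen atoms.

What is the reactant? It is one five-membered ring of three carbons, one nitrogen and one oxygen. N4 is double-bonded to C2, C2 is joined to O5, O5 is joined to C8, and C8 is joined to a ring carbon that closes the ring on N4.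

What sits at the reacting atoms? C2 bears one hydrogen, and C8 is a methylene carbon with two hydrogens. N4 and O5 bear no hydrogen. The ring carbon between C8 and N4 is no reacting atom; it bears a methyl group and one hydrogen.

How do the four changes divide among these atoms? C8 gives up O5 and takes N4 as its partner. O5-C2 rises to a double bond, and C2-N4 drops to a single bond. At the saddle point the reacting atoms C2, N4, C8 and O5 form a ring of four atoms.

What is new in the product? The new bond C8-N4 closes a three-membered ring of N4, C8 and the methyl-bearing carbon. N4 now bears a formyl group, made up of C2, its hydrogen and O5 as the carbonyl oxygen.

B3LYP-D3(BJ)/def2-SVP for energies, geometries and harmonic frequencies alike, an ideal gas at 298.15 K and 1 atm; in this class one molecule passes through the saddle point, and barriers count from the minimum at the reactant end of the path. A free energy of activation holds more than the electronic barrier: the changes in zero-point energy and thermal enthalpy, and the entropy change times minus the temperature. The electronic barrier of this step, 56.7 kcal/mol, becomes 53.7 kcal/mol in free energy: the correction amounts to -3.0 kcal/mol. Taken alone the entropy term amounts to -0.1 kcal/mol; with one molecule, translation is kept and rotation nearly so, and what changes is vibration. In the 46 steps counted for this class the median correction is -1.9 kcal/mol, four in five from -3.6 kcal/mol to -0.4 kcal/mol; this step's correction lies inside that range. For a further step of the class: its electronic barrier less 1.9 kcal/mol, margin 1.7 kcal/mol: enough in at least four of five counted steps. Here: 56.7 kcal/mol less 1.9 kcal/mol leaves 54.8 kcal/mol, against 53.7 kcal/mol computed: 1.1 kcal/mol apart, inside the margin.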